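On the board we have two open-chain molecules: a pentadiene with a methyl group at one end of its conjugated carbon chain, and an aldehyde whose carbonyl carbon carries a vinyl group. The whole reaction, with labels, is `C/[CH:5]=[CH:6]/[CH:2]=[CH2:7].C=C[CH:3]=[O:9]>>C=C[C@@H:3]1[C@@H:5](C)[CH:6]=[CH:2][CH2:7][O:9]1`. As drawn, C5-C3 forms and C7-O9 forms, and a six-membered ring with one oxygen in it closes; the vinyl group stays outside that ring. In the calculation, at the reactant end of the path the two partners lie side by side in one complex.

The IAO charges on the labelled atoms, at B3LYP-D3(BJ)/def2-SVP, in e, each at the reactant end of the path, at the transition state and at the product end: C5 -0.11, -0.13, -0.11; C6 -0.16, -0.10, -0.14; C2 -0.13, -0.18, -0.17; C7 -0.29, -0.11, -0.04; C3 0.25, 0.13, 0.10; O9 -0.39, -0.41, -0.40.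

C3 is the carbonyl carbon of the aldehyde, bonded to O9 on one side and to the vinyl group on the other, and among the labelled atoms C3 has become more negative by 0.12 e on the way to the transition state, more than any other. C7 is the unsubstituted methylene end of the diene, the carbon that meets the oxygen, and on the way to the transition state C7 has become more positive by 0.18 e: the largest such shift among the labelled atoms. By the transition state the larger part of the shift in charge on the labelled atoms has taken place.

Bond by bond, the Wiberg order (IAO basis, at B3LYP-D3(BJ)/def2-SVP) at the reactant end of the path, the transition state, the product end: C5-C3 0.01, 0.39, 0.96; C7-O9 0.01, 0.45, 0.97; C6-C2 1.10, 1.45, 1.92; C5-C6 1.84, 1.41, 1.01; C2-C7 1.90, 1.39, 1.02; C3-O9 1.85, 1.38, 0.95.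

We draw the exo saddle point as a ring of six reacting atoms, with the carbon-carbon contact on one side and the carbon-oxygen contact on the other, and the transition state has a single imaginary frequency of 545i cm-1; of the stretching of the two forming bonds in that mode C7-O9 makes up the largest share, 55%. Reactant end of the path, transition state, product end: in that order, the sum of the Wiberg orders of the changing bonds that end at one atom: C3 (C5-C3 and C3-O9): 1.86, 1.77, 1.91, the transition state's neither the lowest nor the highest of the three by as much as 0.10; C7 (C7-O9 and C2-C7): 1.91, 1.84, 1.99, the transition state's neither the lowest nor the highest of the three by as much as 0.10.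

For the two molecules to reach the point where the diene carbons and the carbonyl group share that ring, the computed result is a barrier in electronic energy above the separated molecules at ωB97M-V/def2-TZVP//B3LYP-D3(BJ)/def2-SVP in the gas phase that comes to 28.6 kcal/mol.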